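`Clc1ccc([CH:2]=[N+:1]=[N-:4])cc1.N#CC[C:7]#[CH:5]`

A para-chlorophenyl ring and one hydrogen sit on the diazo carbon C2, and a methylene group carrying a cyano group sits on the alkyne carbon C7, in the step `Clc1ccc([CH:2]=[N+:1]=[N-:4])cc1.N#CC[C:7]#[CH:5]>>N#CC[C:7]1=[CH:5][N:4]=[N:1][C@@H:2]1c1ccc(Cl)cc1`. As drawn, from left to right, this step is a 1,3-dipolar cycloaddition of a diazo compound to an alkyne. On the left stand two molecules. The first, `[N-:4]=[N+:1]=[CH:2]c1ccc(Cl)cc1`, is the diazo compound: C2 is doubly bonded to N1, which carries a formal positive charge, and N1 is doubly bonded to the terminal nitrogen N4, which carries a formal negative charge. The second, `[CH:5]#[C:7]CC#N`, is a nitrile whose chain runs from the cyano carbon through the methylene group to C7; C7 is triply bonded to C5, the alkyne end, which bears one hydrogen. On the right stands one neutral molecule, `N#CC[C:7]1=[CH:5][N:4]=[N:1][C@@H:2]1c1ccc(Cl)cc1`, with a ring of five atoms in the order C2, N1, N4, C5, C7. Two bonds are new on the product side. C2-C7 forms between the diazo carbon and the inner alkyne carbon, and N4-C5 forms between the terminal nitrogen and the alkyne end. No drawn bond breaks. C2-N1 drops to a single bond. C7-C5, triple on the left, stands as the double bond of the ring. In the product, C2 carries four different groups, the aryl ring, hydrogen, N1 and C7, and it is drawn as a stereocentre of one configuration. The energies are electronic, in the gas phase; reaction energies are differences between the separate, relaxed molecules of the two sides; both levels are run on one set of geometries, from B3LYP-D3(BJ)/def2-SVP. This step's reaction energy reads -49.4 kcal/mol at M06-2X/def2-TZVP and -55.3 kcal/mol at ωB97M-V/def2-TZVP: the reaction energy shifts by -5.9 kcal/mol. In this class, with 479 steps counted, shifts run from -6.2 kcal/mol to -4.4 kcal/mol in eight cases of ten, with a median of -5.3 kcal/mol; among those counted, this step lies inside that span. For a further step in this class, its reaction energy at M06-2X/def2-TZVP less 5.3 kcal/mol stands for the one at ωB97M-V/def2-TZVP, with a margin of 0.9 kcal/mol, as far as that span reaches from the median; it is the shift's spread that the margin measures: how near either level comes to the true value is another matter. Applied to this step, the rule turns -49.4 kcal/mol into -54.7 kcal/mol (less 5.3 kcal/mol); the value computed at ωB97M-V/def2-TZVP is -55.3 kcal/mol; the difference, 0.6 kcal/mol, is inside the margin.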